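In `Fc1ccccc1[C@@H:8]1[CH2:6][C:4](c2ccccc2)=[N:5]1>>Fc1ccccc1/[CH:8]=[N:5]/[C:4](c1ccccc1)=[CH2:6]`, C6-C8 breaks, C4-N5 drops to a single bond, C6-C4 rises to a double bond and N5-C8 rises to a double bond, and no bond forms between atoms that were apart. The reactant is a four-membered ring of three carbons and one nitrogen, with one carbon-nitrogen double bond inside the ring. Going round it, C8 is joined to C6, C6 to C4, C4 to N5 and N5 back to C8. C8 is the one stereocentre of the molecule: it bears a hydrogen and an aryl group, a phenyl ring with a fluorine on the carbon next to the point of attachment. C6 is a methylene group lying between C8 and C4. C4 bears a phenyl ring without further substituents, and N5 bears nothing beyond its two ring bonds. The product has no ring left at these atoms: it is an open chain with C8 and C6 at its two ends. C8 now bears its hydrogen and aryl group on a carbon-nitrogen double bond drawn in the (E) form and is no stereocentre any more, and C6 has become a terminal methylene end. We have computed 32 reactions of this reaction's class ourselves and counted them into a card (a summary in numbers, counted over reactions of one class); as drawn, each of them is a four-electron ring opening of a 1-azetine; these reactions all start from a 1-azetine with a methoxy, phenyl or trifluoromethyl group at position 2 and an aryl or hetaryl group at position 4; the card takes, of each reaction, the path that forms the new carbon-nitrogen double bond in the (E) form. A barrier counts from the minimum at the reactant end of the path; all energies are electronic, at ωB97M-V/def2-TZVP//B3LYP-D3(BJ)/def2-SVP in the gas phase. The card's barriers have a median of 31.5 kcal/mol; eight of ten lie between 30.4 kcal/mol and 34.4 kcal/mol. The card's test on itself: each member is left out in turn and given the median of the others; the mean absolute error is 1.6 kcal/mol, and 69% of the estimates lie within two kcal/mol. The other members' median gives this reaction 31.4 kcal/mol. Calculated, this reaction's barrier is 32.1 kcal/mol. The range of eight in ten of the card's barriers has this one inside it. At 0.7 kcal/mol too low, the estimate's miss is smaller than the card's mean error of 1.6 kcal/mol. At the saddle point, for C6-C8 eight of ten of the card's reactions have 2.09 Å to 2.16 Å, the card estimates 2.10 Å, and the calculation gives 2.11 Å.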